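I start with what is drawn. The reaction of the 4-methylphenyl member is `Cc1cc[c:3]([C:1](=[O:5])[N-:7][N+:2](C)(C)C)cc1>>Cc1cc[c:3]([N:7]=[C:1]=[O:5])cc1.C[N:2](C)C`. C1 carries O5, N7 and the ring through C3. N7 bears the negative charge. N7 is bonded to N2, the positively charged nitrogen with its three methyl groups. The second member is `C[N+:2](C)(C)[N-:7][C:1](=[O:5])[c:3]1cc(F)cc(F)c1`. I see one change. The group on C1 is now 3,5-difluorophenyl. The methyl group stood para to C3, and the two fluorines stand meta to C3. No atom that gains or loses a bond carries a substituent itself. The substituents stand on the ring, beyond C3.

Now the bonds. C3-N7 forms. C3-C1 breaks. N7-N2 breaks. N2 leaves as trimethylamine, and the ring ends up on nitrogen in the isocyanate.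

The forecaster pictured C3 bridging C1 and N7 in the transition state. The forecaster reasoned that positive character would build on the migrating ring. It reasoned that groups feeding density into the ring would stabilise that bridge. The forecaster thought the para methyl group would be such a donor. The forecaster thought the two meta fluorines would only pull density away. It expected the reactant side to feel these groups only weakly. It expected the 4-methylphenyl member to have the lower barrier. It also guessed how wide the gap between the members would be.

Unless something else is named, an energy here is an electronic energy at ωB97M-V/def2-TZVP on geometries from B3LYP-D3(BJ)/def2-SVP in the gas phase, and a barrier is counted from the minimum at the reactant end of the path. On the order of the two members: the blind forecast that the 4-methylphenyl member would have the lower barrier holds: the barrier in electronic energy above the minimum at the reactant end of the path at ωB97M-V/def2-TZVP//B3LYP-D3(BJ)/def2-SVP in the gas phase for the 4-methylphenyl member, 37.9 kcal/mol, is lower than that for the 3,5-difluorophenyl member, 40.8 kcal/mol. The blind forecast of 2.5 kcal/mol for the gap by which the 4-methylphenyl member would lie below the other, both barriers taken in electronic energy above the minimum at the reactant end of the path at ωB97M-V/def2-TZVP//B3LYP-D3(BJ)/def2-SVP in the gas phase, came out 0.4 kcal/mol too small, which counts as a hit. Set side by side, the barrier in electronic energy above the minimum at the reactant end of the path at ωB97M-V/def2-TZVP//B3LYP-D3(BJ)/def2-SVP in the gas phase of the 3,5-difluorophenyl member lies 2.9 kcal/mol above that of the 4-methylphenyl member.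

Now I look inside the transition states. Bond orders are Wiberg bond orders in the IAO basis, at B3LYP-D3(BJ)/def2-SVP. C3 is the ring atom that moves. The bond to ask about next is C3-N7, and I take the 4-methylphenyl member. At the transition state of the 4-methylphenyl member, C3-N7 is less advanced than N7-N2. Then C3-C1 gets the same test: at the transition state of the 4-methylphenyl member, C3-C1 is less advanced than N7-N2.

I put the same two questions to the 3,5-difluorophenyl member. At the transition state of the 3,5-difluorophenyl member, C3-N7 is less advanced than N7-N2, and at the transition state of the 3,5-difluorophenyl member, N7-N2 is further along than C3-C1. Between the two bonds at C3, C3-C1 and C3-N7 are about equally far along at the transition state of the 3,5-difluorophenyl member.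

Now I set the two geometries beside each other. The two members are about the same in the C3-N7 distance, the C3-C1 distance, the N7-N2 distance, the mean share of their change in bond order that the three forming and breaking bonds have made and the synchronicity, all at the transition state. Where on the path do they stand? The transition state is central in both members.

I go on to the end of the path. The reaction energy in electronic energy between the minima at the two ends of the path at ωB97M-V/def2-TZVP//B3LYP-D3(BJ)/def2-SVP in the gas phase for the 4-methylphenyl member, -22.7 kcal/mol, is lower than that for the 3,5-difluorophenyl member, -21.0 kcal/mol.

I finish with a second set of barriers. The 4-methylphenyl member has a 34.2 kcal/mol barrier in electronic energy above the minimum at the reactant end of the path at B3LYP-D3(BJ)/def2-SVP in the gas phase for the 4-methylphenyl member. The 3,5-difluorophenyl member has a 37.0 kcal/mol barrier in electronic energy above the minimum at the reactant end of the path at B3LYP-D3(BJ)/def2-SVP in the gas phase for the 3,5-difluorophenyl member.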